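`FC(F)(F)c1cccc([C:5]2=[CH:7][CH2:1][S:6][CH:2]=[CH:4]2)c1`

Reading the drawing: a phenyl ring with a trifluoromethyl group meta to its point of attachment sits on C5, which has no hydrogen, and the neighbours of C5 in the ring are C7 and C4. The step as drawn is `FC(F)(F)c1cccc([C:5]2=[CH:7][CH2:1][S:6][CH:2]=[CH:4]2)c1>>FC(F)(F)c1cccc(/[C:5]([CH:7]=[CH2:1])=[CH:4]/[CH:2]=[S:6])c1`. The step drawn here, read from left to right, is a six-electron ring opening of a 2H-thiopyran, in which the bond from sulfur to the saturated ring carbon breaks, to an open-chain thiocarbonyl compound with a cis middle double bond.

Left-hand side first. Besides the phenyl ring, the molecule has one six-membered ring, made of C5, C7, C1, S6, C2 and C4, with sulfur as its one heteroatom. S6 has two single bonds, to C1 and C2, and carries no hydrogen. C1 is a methylene carbon with two hydrogens, while C7, C2 and C4 carry one hydrogen each. The drawn ring double bonds are C5-C7 and C4-C2.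

The right-hand side has no sulfur ring at all. C5 is now a branch point with three substituents: the aryl group, a two-carbon arm through C7 that ends in the methylene end C1, and a chain through C4 and C2 that ends in S6. Sulfur is terminal here, bonded to C2 alone.

Now the bonds. S6-C1 breaks, and no bond joins a new pair of atoms. S6-C2 rises to a double bond. C1-C7 rises to a double bond. C5-C4 rises to a double bond. C7-C5 drops to a single bond. C4-C2 drops to a single bond.

Only the level of the energy changes: the geometries are those of B3LYP-D3(BJ)/def2-SVP; electronic energies in the gas phase are used throughout; a reaction energy is the difference between the reactant and the product, each at its lowest located minimum. This step's reaction energy is 18.7 kcal/mol at M06-2X/def2-TZVP and 20.0 kcal/mol at ωB97M-V/def2-TZVP; the shift is +1.3 kcal/mol. For this class (290 counted steps), the shift has a median of +1.4 kcal/mol, eight of ten from +0.8 kcal/mol to +1.7 kcal/mol; this step, one of those counted, lies inside that span. With a further step of this class in hand, add 1.4 kcal/mol to its reaction energy at M06-2X/def2-TZVP to estimate the one at ωB97M-V/def2-TZVP, give or take 0.6 kcal/mol (how far the span above reaches from its median); such a margin covers the move from one level to the other and says nothing of the error left at the second. Worked on this step, 18.7 kcal/mol plus 1.4 kcal/mol makes 20.1 kcal/mol, where ωB97M-V/def2-TZVP gives 20.0 kcal/mol; 0.1 kcal/mol apart, inside the margin.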